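Start with the groups on the reacting atoms, as drawn in `C[c:9]1[n:2][n:7][cH:1][n:6][n:3]1.COC[C:10](C)=[CH2:5]>>COC[C@:10]1(C)[C@@H:1]2[N:7]=[N:2][C@@:9](C)([N:3]=[N:6]2)[CH2:5]1`. The six-membered ring holds four nitrogen atoms and two carbon atoms, C9 and C1, and two nitrogen atoms stand between these carbons on either side. C9 carries a methyl group and C1 carries a hydrogen. The other partner is an alkene with two different ends. C5 is a methylene end, with two hydrogens on it. C10 carries a methyl group and a methoxymethyl group, whose oxygen is reached from C10 through one methylene.

Which atoms end up joined? In the product C9 is bonded to C5, and C1 is bonded to C10. The methyl-bearing ring carbon thus takes the methylene end, and the hydrogen-bearing ring carbon takes the alkene carbon with the two groups. Two bonds form in this step, C9-C5 and C1-C10.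

What becomes of the bonds already present? The alkene gives up its double bond. In the ring, the two nitrogen-nitrogen links become double bonds and the four carbon-nitrogen links become single bonds. Every atom of both partners stays in the product, and no nitrogen leaves in this step.

What does the product look like as drawn? It is a bicycle with C1 and C9 as bridgeheads. Three bridges of two atoms each join them: N7 and N2, N6 and N3, C10 and C5. C1 keeps its hydrogen, C9 keeps its methyl group, and C10 now has four carbon neighbours. The drawing marks three stereocentres, at C1, C9 and C10.

How high is the barrier of this step?

Each number in a solvent rests on single points at the gas-phase geometries, in electronic energy at B3LYP-D3(BJ)/def2-SVP, and is set against the gas phase; the barrier is counted from the complex of the two partners; up to 0.5 kcal/mol counts as about the same. For this step the calculation finds a barrier of 16.6 kcal/mol in the gas phase. In the conductor-like model acetonitrile lowers the barrier by 2.0 kcal/mol and toluene lowers it by 1.0 kcal/mol. In SMD acetonitrile lowers the barrier by 0.9 kcal/mol and toluene raises it by 0.7 kcal/mol. For toluene SMD leaves the barrier 1.7 kcal/mol above the conductor-like model's, the larger of the two gaps between the models.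

Charges are IAO charges. The labelled atoms are the ring atoms C1, C9, N2, N3, N6 and N7 and the alkene carbons C5 and C10: at them C9-C5 and C1-C10 form, C5-C10 drops to a single bond, N3-N6 and N2-N7 each rise to a double bond, and C9-N3, C9-N2, N6-C1 and N7-C1 each drop to a single bond. Signs aside, the labelled atoms bear about as much charge at the transition state as at the reactant end of the path. Take 100 steps computed alike whose labelled atoms bear about as much charge, signs aside, at the transition state: acetonitrile in the conductor-like model lowers the barrier in 54 of them, leaves it about the same in 33 and raises it in 13; this step is among the 54 with the lower barrier; in SMD acetonitrile lowers this step's barrier.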